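Look first at the two molecules, and at what sits on their reacting atoms. One molecule is `C[N+:9](=[CH2:5])[N-:2]C(=O)C(F)(F)F`: C5 is a bare methylene end, doubly bonded to N9; N9 carries a methyl group and a formal positive charge; N2 carries a formal negative charge and the trifluoroacetyl group. The other molecule is `CC[C:6]#[CH:8]`: C6 carries the ethyl group, and C8 carries a single hydrogen.

What can these two do? C5 and N2 are the ends of the first molecule, C6 and C8 are the alkyne carbons, and you can pair them in two ways. On the path named substituted carbon at carbon, C5-C6 forms and N2-C8 forms: `C[N+:9](=[CH2:5])[N-:2]C(=O)C(F)(F)F.CC[C:6]#[CH:8]>>CC[C:6]1=[CH:8][N:2](C(=O)C(F)(F)F)[N:9](C)[CH2:5]1`. This gives `CC[C:6]1=[CH:8][N:2](C(=O)C(F)(F)F)[N:9](C)[CH2:5]1`, where the ethyl-bearing carbon is bonded to the methylene carbon. On the path named substituted carbon at nitrogen, C5-C8 forms and N2-C6 forms: `C[N+:9](=[CH2:5])[N-:2]C(=O)C(F)(F)F.CC[C:6]#[CH:8]>>CC[C:6]1=[CH:8][CH2:5][N:9](C)[N:2]1C(=O)C(F)(F)F`. This gives `CC[C:6]1=[CH:8][CH2:5][N:9](C)[N:2]1C(=O)C(F)(F)F`, where the ethyl-bearing carbon is bonded to the nitrogen with the trifluoroacetyl group. On each path two bonds form, C5-N9 drops to a single bond, and C6-C8 drops from a triple to a double bond.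

Which pairing would you bet on from the drawing alone? The forecaster reasoned that the trifluoroacetyl group would deactivate N2 as a nucleophile. It reasoned that C5 would then drive the reaction by attacking the alkyne. The forecaster thought that C8 would be the most nucleophilic and accessible alkyne position. Attack at C8 should place developing positive character on C6, and the ethyl group could stabilise it there. Attack at C6 should leave that character on C8 with nothing to stabilise it. The forecaster argued that the substituted carbon at carbon path would have one advantage: the ethyl group would sit beside the small methylene end and away from the acylated nitrogen. It judged that this advantage would be smaller than the electronic one. The forecaster expected that the substituted carbon at nitrogen path would have the lower barrier, and it guessed a size for the gap as well.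

Now for the calculation: the level is ωB97M-V/def2-TZVP//B3LYP-D3(BJ)/def2-SVP in the gas phase, the energies are given in electronic energy and a barrier is counted from the separated molecules, unless something else is named. As to the direction of the choice, the blind forecast that the substituted carbon at nitrogen path would have the lower barrier holds: the barrier in electronic energy above the separated molecules at ωB97M-V/def2-TZVP//B3LYP-D3(BJ)/def2-SVP in the gas phase on the substituted carbon at nitrogen path, 10.4 kcal/mol, is lower than that on the substituted carbon at carbon path, 13.5 kcal/mol. The blind forecast of 2.0 kcal/mol for the gap by which the substituted carbon at nitrogen path would lie below the other, both barriers taken in electronic energy above the separated molecules at ωB97M-V/def2-TZVP//B3LYP-D3(BJ)/def2-SVP in the gas phase, came out 1.1 kcal/mol too small, which counts as a hit. The substituted carbon at nitrogen path is favoured over the substituted carbon at carbon path, of the paths computed, and the barrier in electronic energy above the separated molecules at ωB97M-V/def2-TZVP//B3LYP-D3(BJ)/def2-SVP in the gas phase of the substituted carbon at nitrogen path lies 3.1 kcal/mol below that of the substituted carbon at carbon path.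

What do the two transition states look like? The bond orders are of Wiberg's kind, in the IAO basis, at B3LYP-D3(BJ)/def2-SVP. Take the substituted carbon at carbon path: C5-C6 has covered 32% of the way to its product bond order at the transition state of the substituted carbon at carbon path, and N2-C8 has covered 21% of the way to its product bond order. The two forming bonds have made 27% of their change in bond order on average. You can read this structure through one number as well, namely a synchronicity of 0.80 at the transition state of the substituted carbon at carbon path.

Now go over to the substituted carbon at nitrogen path: C5-C8 has covered 40% of the way to its product bond order at the transition state of the substituted carbon at nitrogen path, and N2-C6 has covered 15% of the way to its product bond order. At the transition state of the substituted carbon at nitrogen path, N2-C6 is less advanced than C5-C8. The two forming bonds have made 27% of their change in bond order on average at the transition state of the substituted carbon at nitrogen path. This structure comes with a synchronicity of 0.54 at the transition state of the substituted carbon at nitrogen path.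

Set the two side by side, one question at a time. How far along are they overall? The mean share of their change in bond order that the two forming bonds have made at the transition state of the substituted carbon at carbon path, 27%, and that at the transition state of the substituted carbon at nitrogen path, 27%, are about the same. The transition state is early in both paths. How evenly do the two new bonds share the work? The synchronicity at the transition state of the substituted carbon at carbon path, 0.80, is larger than that at the transition state of the substituted carbon at nitrogen path, 0.54.

And the two products? The reaction energy in electronic energy between the separate, relaxed molecules of the two sides at ωB97M-V/def2-TZVP//B3LYP-D3(BJ)/def2-SVP in the gas phase on the substituted carbon at carbon path, -57.9 kcal/mol, is higher than that on the substituted carbon at nitrogen path, -60.1 kcal/mol.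

What about the barriers with the functional that supplied the geometries? The barrier in electronic energy above the separated molecules at B3LYP-D3(BJ)/def2-SVP in the gas phase on the substituted carbon at nitrogen path, 4.5 kcal/mol, is lower than that on the substituted carbon at carbon path, 7.6 kcal/mol.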